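Which bonds have to be made and broken to carry the left side of `C[Si](C)(C)C[C:3]([C:5](C)=[CH2:7])=[N+:1]=[N-:6]>>C[Si](C)(C)C[C:3]1=[C:5](C)[CH2:7][N:6]=[N:1]1` to its right side, and what sits at the reacting atoms?

As drawn, from left to right, this step is a 1,5-electrocyclisation of a vinyldiazo compound to a 3H-pyrazole.

The one bond to be made is C7-N6, and no bond is broken outright. C7-C5 drops to a single bond, C3-N1 drops to a single bond, and C5-C3 rises to a double bond. The reactant is an open chain with a diazo unit at its centre: C3 is doubly bonded to N1, and N1 is doubly bonded to the terminal N6. N1 carries a formal positive charge and N6 a formal negative charge. C5 carries a methyl group and stands beside C7, a methylene end with two hydrogens. The remaining substituent on C3 is a methylene group that bears a trimethylsilyl group.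

The product is a five-membered ring with two neighbouring nitrogen atoms and no formal charges. Its nitrogen atoms N1 and N6 share a double bond. C7 keeps its two hydrogens as the ring methylene between C5 and N6. The methyl group on C5 and the silylated methylene group on C3 stand on the two ends of the ring's carbon-carbon double bond.

The energies are electronic, in the gas phase; reaction energies are differences between the reactant and the product, each at its lowest located minimum; both levels are run on one set of geometries, from B3LYP-D3(BJ)/def2-SVP. This step's reaction energy reads -14.1 kcal/mol at M06-2X/def2-TZVP and -18.1 kcal/mol at ωB97M-V/def2-TZVP, a shift of -4.0 kcal/mol. In this class, with 97 steps counted, the median shift is -3.8 kcal/mol and eight of ten fall between -4.5 kcal/mol and -3.5 kcal/mol; this step is among those counted and lies inside that span. For a further step in this class, its reaction energy at M06-2X/def2-TZVP less 3.8 kcal/mol stands for the one at ωB97M-V/def2-TZVP, with a margin of 0.7 kcal/mol, that span's farthest reach from its median; it is the shift's spread that the margin measures: how near either level comes to the true value is another matter. For this step the rule yields -14.1 kcal/mol less 3.8 kcal/mol, that is -17.9 kcal/mol, against -18.1 kcal/mol at ωB97M-V/def2-TZVP; 0.2 kcal/mol apart, inside the margin.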